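A carboxyl group sits on the central nitrogen of a chain of three nitrogen atoms in the reactant, and the chain ends in two nitrogens that each carry one hydrogen: `[H]/[N:5]=[N+:3](\[NH-:4])[C:7](=O)O>>[H]/[N:5]=[N:3]\[NH:4][C:7](=O)O`. A carbon-nitrogen bond forms and a carbon-nitrogen bond breaks: this pattern the step shares with the other members of its class, steps that start from one molecule, all from two public data sets, all recomputed at one level. For the class it counts which bonds change and which of them share an atom, nothing else in the molecule; no member has more than 9 non-hydrogen atoms.

The reactant is an open-chain molecule, neutral overall, with its two formal charges on adjacent atoms. N3 stands at the centre of the chain, bears the formal positive charge and has three neighbours: N5, N4 and C7. N5 is joined to N3 by a double bond. N4 is joined to N3 by a single bond and bears the formal negative charge. C7 is the carbon of the carboxyl group, carrying a carbonyl oxygen and a hydroxyl group, and its one bond to the nitrogen chain runs to N3. In this step C7-N3 breaks and N4-C7 forms, and the two nitrogens involved are bonded to each other in the reactant. At the saddle point N3, N4 and C7 form a three-membered ring, and N5 lies outside it. The product, an isomer of the reactant, has N4-C7 as its new bond: N4 now bears its hydrogen and the carboxyl group, N3 has N4 and N5 as its two neighbours, and both atoms are formally neutral.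

Measured from the minimum at the reactant end of the path, the two barriers share one level, B3LYP-D3(BJ)/def2-SVP, which also gave geometries and harmonic frequencies; the gas counts as ideal, 1 atm, 298.15 K; in this class one molecule passes through the saddle point. From electronic to Gibbs free energy a barrier adds three changes: zero-point energy, thermal enthalpy, and entropy times minus the temperature. This step's barrier: 41.5 kcal/mol in electronic energy, 40.0 kcal/mol in free energy; the correction is -1.5 kcal/mol. -1.8 kcal/mol is the median correction over 49 of the class's steps, and -3.2 kcal/mol to -1.0 kcal/mol holds four in five of them; the step told here lies inside that range. A margin of 1.4 kcal/mol around the electronic barrier less 1.8 kcal/mol took in at least four in five of these steps: keep it for a further step. On this step the rule predicts 39.7 kcal/mol, the calculation finds 40.0 kcal/mol, 0.3 kcal/mol away, inside the margin.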